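The groups on and next to the reacting atoms can be read off the structures as drawn: `CCO/[C:2]([C:9](CC)=[O:8])=[C:4](\C)[O:7][C:6](C)=O>>CCO/[C:2](=[C:9](\CC)[O:8][C:6](C)=O)[C:4](C)=[O:7]`. As drawn, from left to right, this step is a 1,5-shift of an acyl group between the two oxygens of an enol ester of a 1,3-dicarbonyl compound.

The reactant is built around a carbon-carbon double bond between C2 and C4. C2 bears an ethoxy group through its oxygen, and its remaining single bond runs to C9. C4 bears a methyl group and the enol oxygen O7. O7 links C4 to C6, the carbonyl carbon of an acetyl group; C6 carries a methyl group and a doubly bonded oxygen that has no label, and neither of these takes part in a bond change. C9 is a ketone carbon: it bears an ethyl group and is doubly bonded to O8. The labelled atoms form a chain that runs O7, C4, C2, C9, O8, with C6 attached at the O7 end, and C6 has no bond to O8 in the reactant.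

Between the two sides of the drawing, O8-C6 forms and O7-C6 breaks. Four further bonds along the chain change their order as drawn. C2-C4 drops to a single bond, and C9-C2 rises to a double bond. O8-C9 drops to a single bond, and C4-O7 rises to a double bond.

New in the product are the acetyl group on O8, the enol double bond between C2 and C9, and a ketone carbonyl at C4, with O7 as its oxygen. C2 still bears the ethoxy group, C4 the methyl group and C9 the ethyl group, and these two alkyl groups tell the isomers apart.

Both barriers count from the reactant at its lowest located minimum, at B3LYP-D3(BJ)/def2-SVP, with geometries and harmonic frequencies of that level, as an ideal gas at 298.15 K and 1 atm; in this class one molecule passes through the saddle point. A Gibbs free energy of activation adds to the electronic barrier the changes in zero-point energy, thermal enthalpy and, times minus the temperature, entropy. This reaction's barrier: 14.0 kcal/mol in electronic energy, 16.0 kcal/mol in free energy; the correction is +2.0 kcal/mol. The entropy term alone comes to +2.7 kcal/mol: a single molecule keeps its translation and nearly all its rotation on the way to the saddle point. Over 213 counted reactions of the class: a median of +0.7 kcal/mol, -0.2 kcal/mol to +1.6 kcal/mol for four in five; here it lies over that range. A margin of 0.9 kcal/mol around the electronic barrier plus 0.7 kcal/mol took in at least four in five of these reactions: keep it for a further reaction. Here: 14.0 kcal/mol plus 0.7 kcal/mol makes 14.7 kcal/mol, against 16.0 kcal/mol computed: 1.3 kcal/mol apart, outside the margin.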